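Student: If a paper quotes a barrier for this fragmentation, how far does the number depend on the level that was used?

Tutor: Let us begin with the molecule itself, `C=[CH:5][CH2:4][NH:8][CH:7]=O`. The nitrogen N8 carries one hydrogen and sits between two carbons. On one side is the methylene carbon C4, on the other the formyl carbon C7, which bears the oxygen of the amide. C4 is joined in turn to C5, the inner carbon of a terminal vinyl group. The chain of reacting atoms therefore reads C5, C4, N8, C7.

The products are `[NH:8]=[CH2:4]` and `C=[CH:5][CH:7]=O`. Reading them against the starting material tells which bonds must change. C4-C5 breaks, and N8-C7 breaks. C7-C5 forms, so the formyl group ends up on the vinyl carbon. C4-N8 rises to a double bond, and this pair of atoms leaves as the imine. At the saddle point the reacting atoms form a ring of four atoms.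

The saddle point and the minima on both sides of it were optimised at B3LYP-D3(BJ)/def2-SVP in the gas phase. Each of the remaining levels is a single point on those optimised structures. Three questions are open. How high is the barrier at the level of the geometries? What does each of the remaining levels give for the same step? And which way, and by how much, does each of them differ from the starting value?

Before any energy, the convention: energies are given in electronic energy at B3LYP-D3(BJ)/def2-SVP in the gas phase, unless something else is named, and a barrier is counted from the minimum at the reactant end of the path.

Now to the barriers, taken in the order of the levels' names: with the saddle point and the minima on both sides kept as optimised at B3LYP-D3(BJ)/def2-SVP, the barrier in electronic energy above the minimum at the reactant end of the path in the gas phase comes to 95.0 kcal/mol at B3LYP-D3(BJ)/def2-SVP, 95.4 kcal/mol at B3LYP/def2-SVP, 95.7 kcal/mol at M06-2X/def2-TZVP and 95.9 kcal/mol at ωB97M-V/def2-TZVP.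

The reaction energies deserve a paragraph of their own. For the level of the geometries the result is a 34.0 kcal/mol reaction energy in electronic energy between the minima at the two ends of the path at B3LYP-D3(BJ)/def2-SVP in the gas phase. With the dispersion term left out, the step has a 33.3 kcal/mol reaction energy in electronic energy between the minima at the two ends of the path at B3LYP/def2-SVP//B3LYP-D3(BJ)/def2-SVP in the gas phase. Next comes a 33.8 kcal/mol reaction energy in electronic energy between the minima at the two ends of the path at M06-2X/def2-TZVP//B3LYP-D3(BJ)/def2-SVP in the gas phase. The fourth value is a 32.8 kcal/mol reaction energy in electronic energy between the minima at the two ends of the path at ωB97M-V/def2-TZVP//B3LYP-D3(BJ)/def2-SVP in the gas phase.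

That leaves the shifts of the barrier, in the same order. As for the dispersion term, at B3LYP-D3(BJ)/def2-SVP, in electronic energy, the D3(BJ) dispersion term moves the barrier, counted from the minimum at the reactant end of the path, by 0.5 kcal/mol, which counts as about the same. For the next level, in electronic energy in the gas phase, the change from B3LYP-D3(BJ)/def2-SVP to M06-2X/def2-TZVP//B3LYP-D3(BJ)/def2-SVP moves the barrier, counted from the minimum at the reactant end of the path, by 0.8 kcal/mol, which counts as about the same. And for the remaining one, in electronic energy in the gas phase, the change from B3LYP-D3(BJ)/def2-SVP to ωB97M-V/def2-TZVP//B3LYP-D3(BJ)/def2-SVP moves the barrier, counted from the minimum at the reactant end of the path, by 1.0 kcal/mol, which counts as about the same.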